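Let us put on the board what the forecaster could see, and what it could not. It had the two drawn molecules, the list of bonds that change, the method and the medium. It had no energy, no length and no bond order from any calculation. We write the step out as `[H]/[N:1]=[C:5](\C)[NH2:8].CO[CH:2]=[CH2:4]>>[H]/[N:8]=[C:5](\C)[NH:1][CH:2](OC)[CH3:4]`, and we fix the names: partner A is `[H]/[N:1]=[C:5](\C)[NH2:8]`, which bears N1, C5, H8 and N8, and partner B is `[CH2:4]=[CH:2]OC`, which bears C2 and C4.

From the drawing alone we read the following. H8 sits on N8 and ends on C4. N1 becomes attached to C2, the carbon that carries the methoxy group. Inside the amidine the double bond is drawn on the N1 side at the start and on the N8 side at the end, and in partner B the C2-C4 double bond becomes a single bond. The reacting atoms N1, C2, C4, H8, N8 and C5 close a ring of six atoms at the saddle point.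

Now the reasoning. The forecaster pictured a neutral, thermal hydrogen transfer around that ring, coupled to the making of a carbon-nitrogen link. It reasoned that such a process should be costly in the gas phase because the bond from nitrogen to hydrogen would have to be broken to a considerable degree. It thought that lining up the ring atoms would add to the cost, and it expected the methoxy oxygen to ease the cost relative to a plain alkene. For the moving hydrogen the forecaster expected a position roughly midway between its two partners. With the hydrogen pictured there and the carbon-nitrogen link still forming, the forecaster judged that the transition state would be central.

We turn to the optimised saddle point and begin with the hydrogen. At the start we have an N8-H8 distance of 1.02 Å at the reactant end of the path, and at the top of the path an N8-H8 distance of 1.21 Å at the transition state. On this bond, the forecast of 1.25 Å for N8-H8 was 0.04 Å too long, which counts as a hit. On the carbon side of the hydrogen the structure has a C4-H8 distance of 1.52 Å, on the way to a C4-H8 distance of 1.10 Å at the product end of the path. The blind forecast of 1.40 Å for C4-H8 at the transition state was 0.12 Å too short, which counts as a hit. Even so, the hydrogen lies to the N8 side of the roughly midway position that the forecaster expected. The heavy-atom contact completes the ring with a C2-N1 distance of 1.89 Å.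

How far has each bond come? A word on definitions before we answer: the charges are IAO charges and the bond orders are of Wiberg's kind, in the IAO basis, at B3LYP-D3(BJ)/def2-SVP. With that settled, C2-N1 stands at 53% of its change in bond order at the transition state, while N8-H8 stands at 37% of its change in bond order and C4-H8 stands at 35% of its change in bond order. We also note that on average the three forming and breaking bonds stand at 42% of their change in bond order. As to where the saddle point lies on the path, the blind forecast that the transition state would be central holds: the transition state is central.

That leaves the height of the climb. Our convention for energies: barriers are counted from the complex of the two partners; unless something else is named they are given in electronic energy, in the gas phase, at ωB97M-V/def2-TZVP//B3LYP-D3(BJ)/def2-SVP. The two ends of the path are joined by a -14.1 kcal/mol reaction energy in electronic energy between the minima at the two ends of the path at ωB97M-V/def2-TZVP//B3LYP-D3(BJ)/def2-SVP in the gas phase. For the saddle point the calculation gives a barrier in electronic energy above the complex of the two partners at ωB97M-V/def2-TZVP//B3LYP-D3(BJ)/def2-SVP in the gas phase that comes to 38.6 kcal/mol. Set against that number, the blind forecast of 27.0 kcal/mol for the barrier in electronic energy above the complex of the two partners at ωB97M-V/def2-TZVP//B3LYP-D3(BJ)/def2-SVP in the gas phase was 11.6 kcal/mol too low.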